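The bonds to be made in `CCOC(=O)[C:1]#[N+:5][S-:4].C1CC[C:8](=[O:6])C1>>CCOC(=O)[C:1]1=[N:5][S:4][C:8]2(CCCC2)[O:6]1` are C1-O6 and S4-C8. C1-N5 is drawn triple on the left and double on the right, and O6-C8 drops to a single bond. The step drawn here, read from left to right, is a 1,3-dipolar cycloaddition of a nitrile sulfide to a carbonyl group.

What can a careful reader take from the drawing alone? C1 carries the ester group and is bonded to N5, and N5 is bonded to S4. In the other partner, C8 is an atom of a five-membered carbocycle and O6 is its carbonyl oxygen. The product holds a new five-membered ring through C1, N5, S4, C8 and O6, and C8 belongs to both rings.

The drawing holds no energy. What has to be known next is where the structures come from. The saddle point and the minima on both sides were optimised at B3LYP-D3(BJ)/def2-SVP, and each further level is a single point on those geometries. That leaves three questions open. How high is the barrier at the level of the geometries? What do the single points give for the same saddle point? By how much does each differ from the geometries' own level?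

Here the level is B3LYP-D3(BJ)/def2-SVP in the gas phase, energies are told in electronic energy and a barrier is measured from the separated molecules, save where something else is named. The starting number is a barrier of 6.0 kcal/mol at B3LYP-D3(BJ)/def2-SVP in the gas phase, in electronic energy, above the separated molecules. That number belongs to one level, and a sceptic asks for another. One single point yields a barrier of 8.2 kcal/mol at PBE0-D3(BJ)/def2-TZVP//B3LYP-D3(BJ)/def2-SVP in the gas phase, in electronic energy, above the separated molecules. The remaining single point yields a barrier of 9.1 kcal/mol at ωB97X-D/def2-SVP//B3LYP-D3(BJ)/def2-SVP in the gas phase, in electronic energy, above the separated molecules.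

The barrier is one end of the matter; the other is where the product lies against the reactants. The geometries' own level returns a reaction energy of -30.3 kcal/mol at B3LYP-D3(BJ)/def2-SVP in the gas phase, in electronic energy, between the separate, relaxed molecules of the two sides. Next comes a reaction energy of -37.1 kcal/mol at PBE0-D3(BJ)/def2-TZVP//B3LYP-D3(BJ)/def2-SVP in the gas phase, in electronic energy, between the separate, relaxed molecules of the two sides. The last of the three is a reaction energy of -36.2 kcal/mol at ωB97X-D/def2-SVP//B3LYP-D3(BJ)/def2-SVP in the gas phase, in electronic energy, between the separate, relaxed molecules of the two sides.

Back to the barrier, then, and to the third question: how large is the difference for each single point, taken in the same order? Set against B3LYP-D3(BJ)/def2-SVP, PBE0-D3(BJ)/def2-TZVP//B3LYP-D3(BJ)/def2-SVP raises the barrier, counted from the separated molecules, by 2.2 kcal/mol; both barriers are in electronic energy in the gas phase. Set against B3LYP-D3(BJ)/def2-SVP, ωB97X-D/def2-SVP//B3LYP-D3(BJ)/def2-SVP raises the barrier, counted from the separated molecules, by 3.1 kcal/mol; both barriers are in electronic energy in the gas phase.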